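`N#CC[N:9]=[N+:5]=[N-:2].C[C:8]1=[CH:3]C1`

The bonds change in a ring of five atoms: N9, N5 and N2 from the azide chain, C3 and C8 from the carbon-carbon double bond. Whole reaction, for my own reference: `N#CC[N:9]=[N+:5]=[N-:2].C[C:8]1=[CH:3]C1>>C[C@:8]12C[C@H:3]1[N:2]=[N:5][N:9]2CC#N`.

Who is who. `N#CC[N:9]=[N+:5]=[N-:2]` is cyanomethyl azide, a chain of three nitrogens. N9 is the inner end of the chain and carries a methylene group, and that methylene carries the cyano group. N5 in the middle has the formal plus charge, and N2 at the free end has the formal minus charge. The other molecule, `C[C:8]1=[CH:3]C1`, is methylcyclopropene, a three-membered carbon ring with one double bond in it. That double bond runs between C8 and C3. C8 carries the methyl group and C3 carries one hydrogen. The third ring atom is an unlabelled methylene carbon, bonded to both of them.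

What happens at these atoms: N9-C8 forms and N2-C3 forms, so two new bonds join the molecules. N9-N5 drops to a single bond, and C8-C3 drops to a single bond. No bond breaks as drawn. N2 and N5 are drawn doubly bonded on both sides of the arrow.

The product is `C[C@:8]12C[C@H:3]1[N:2]=[N:5][N:9]2CC#N`. It is bicyclic: a five-membered ring of three nitrogens and two carbons shares one carbon-carbon edge with the three-membered carbon ring. The methyl group stays on C8, which now has N9, C3, the ring methylene and that methyl as its neighbours. C3 keeps its hydrogen and is now bonded to N2. The cyanomethyl group stays on N9, which is singly bonded to N5 and C8 in the new ring. The ring methylene and the cyano group are drawn unchanged.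

A card of this reaction's class is counted over 52 reactions that we have computed ourselves, each with a path that joins its two ends; each is, as drawn, a 1,3-dipolar cycloaddition of an azide to an alkene; all of them pair an azide with a cyclopropene. The level is ωB97M-V/def2-TZVP//B3LYP-D3(BJ)/def2-SVP in the gas phase, the energies are electronic, and a barrier counts from the separated molecules. From 13.7 kcal/mol to 15.8 kcal/mol run the middle eight tenths of the card's barriers; the median of all is 14.8 kcal/mol. Tried on its own members, each left out in turn, the median of the others misses the calculated barrier by 0.9 kcal/mol on the mean; 90% of these estimates lie within two kcal/mol. Made without this reaction, the estimate is 14.8 kcal/mol. Its calculated barrier is 14.0 kcal/mol. This barrier lies inside the span in which eight of ten of the card's barriers lie. At 0.8 kcal/mol too high, the estimate's miss is about as large as the card's mean error of 0.9 kcal/mol. At the saddle point, N9-C8 measures 2.21 Å to 2.31 Å in eight of ten of the card's reactions, 2.25 Å by the card's estimate and 2.31 Å in the calculation; N2-C3 measures 2.19 Å to 2.26 Å in eight of ten of the card's reactions, 2.23 Å by the card's estimate and 2.22 Å in the calculation. As judged by how far its bonds have changed, the saddle point is early.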